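In `[CH3:5][OH:3].CCC/[N:7]=[CH:6]/c1ccccc1>>[CH2:5]=[O:3].CCC[NH:7][CH2:6]c1ccccc1`, a phenyl ring and one hydrogen sit on C6, the carbon of the imine, and a propyl chain sits on its nitrogen, N7; in the other molecule, methanol, C5 carries H5 and two further hydrogens, and its oxygen, O3, carries H3. The step drawn here, read from left to right, is an uncatalysed transfer of two hydrogens from an alcohol to an imine. The left side holds methanol, `[CH3:5][OH:3]`, and the imine, `CCC/[N:7]=[CH:6]/c1ccccc1`. The right side holds formaldehyde, `[CH2:5]=[O:3]`, and the amine benzylpropylamine, `CCC[NH:7][CH2:6]c1ccccc1`. H5 passes from C5 to C6: H5-C5 breaks and H5-C6 forms. H3 passes from O3 to N7: O3-H3 breaks and H3-N7 forms. C5-O3 rises to a double bond, and C6-N7 drops to a single bond. In formaldehyde, C5 keeps two hydrogens and O3 has none. In the amine, C6 is a methylene carbon, with the former H5 and the original hydrogen beside the phenyl ring, and N7 bears the former H3, the propyl chain and C6. The molecules on each side are neutral as drawn, and neither side holds a ring other than the phenyl ring. A reaction energy is the difference between the separate, relaxed molecules of the two sides; the comparison is of electronic energies in the gas phase; only the level of the energy changes: the geometries are those of B3LYP-D3(BJ)/def2-SVP. This step's reaction energy reads 3.5 kcal/mol at B3LYP-D3(BJ)/def2-SVP and 6.0 kcal/mol at B3LYP-D3(BJ)/def2-TZVP, a shift of +2.5 kcal/mol. Among the 168 steps counted for this class, shifts run from +1.2 kcal/mol to +3.2 kcal/mol in eight cases of ten, with a median of +2.1 kcal/mol; among those counted, this step lies inside that span. Given a further step of the class, the class's rule gives its reaction energy at B3LYP-D3(BJ)/def2-TZVP as the one at B3LYP-D3(BJ)/def2-SVP plus 2.1 kcal/mol, allowing 1.1 kcal/mol (how far the span above reaches from its median); the margin tells how well the one level can stand in for the other in this class, not how accurate either is. On this step: 3.5 kcal/mol plus 2.1 kcal/mol gives 5.6 kcal/mol; the calculation at B3LYP-D3(BJ)/def2-TZVP has 6.0 kcal/mol, a gap of 0.4 kcal/mol, inside the margin.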